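`CC(=O)[N-:4]/[N+:1](C)=[N:3]/C.C/[CH:2]=[CH:6]/CC#N>>CC(=O)[N:4]1[N:1](C)[N:3](C)[C@@H:2](C)[C@@H:6]1CC#N`

`CC(=O)[N-:4]/[N+:1](C)=[N:3]/C.CO/[CH:6]=[CH:2]/C>>CO[C@@H:6]1[N:4](C(C)=O)[N:1](C)[N:3](C)[C@H:2]1C`

Taken from left to right as drawn, the one reaction is a 1,3-dipolar cycloaddition of an azimine to an alkene and so is the other.

Same in both: the azimine on the left-hand side, a chain of three nitrogens with an acetyl group on N4 and a methyl on each of N1 and N3. It's drawn with a negative charge on N4, a positive charge on N1 and a double bond between N1 and N3. Its partner is an open-chain alkene with a double bond C2-C6 and a methyl on C2. In the cyanomethyl member that alkene carries a cyanomethyl group on C6; in the methoxy member it carries a methoxy group there. The right-hand side is one molecule in each case: a ring of five atoms, running N4, N1, N3, C2, C6, drawn with no formal charges. For both members, N3-C2 and N4-C6 are the new bonds. N3-N1 drops to a single bond, and C2-C6 drops to a single bond. The changed group sits directly on C6, an atom whose bonds change, on both sides: an alkene carbon on the left, a ring carbon bonded to N4 on the right. Cyanomethyl member: a methylene carbon is bonded to C6, with the cyano group on that methylene. Methoxy member: the oxygen is bonded to C6, with the methyl on that oxygen.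

Right-hand side less left-hand side, taken between the separate, relaxed molecules of the two sides: that is either member's reaction energy; lower means further towards the negative; at 1.0 kcal/mol or less apart, two reaction energies are too close to call; the four numbers rest on the structures optimised in the gas phase; neither the kind of energy nor the level changes: each number is an electronic reaction energy at B3LYP-D3(BJ)/def2-SVP.

In the gas phase the reaction energy of the cyanomethyl member is -48.5 kcal/mol and that of the methoxy member -50.6 kcal/mol; the difference comes to 2.1 kcal/mol, and the lower value belongs to the methoxy member.

In a conductor-like polarizable continuum model of toluene the cyanomethyl member shows a reaction energy of -45.2 kcal/mol, the methoxy member one of -47.2 kcal/mol: a difference of 2.0 kcal/mol, and the methoxy member lies lower.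

On paper, the methoxy member's reaction forwards and the cyanomethyl member's backwards add up to an exchange, whose energy is the methoxy member's reaction energy less the cyanomethyl member's.

As the medium changes, the cyanomethyl member's reaction energy shifts by +3.3 kcal/mol, the methoxy member's by +3.4 kcal/mol; with its sign, the difference is -2.1 kcal/mol before and -2.0 kcal/mol after the change, 0.1 kcal/mol apart.

From 214 reactions of this class 289 pairs were formed and counted: signs aside, the median is 3.3 kcal/mol for a reaction energy's shift and 0.5 kcal/mol for a difference's change, and 0.9 kcal/mol bounds the change in eight pairs out of ten; a lower member is named in the gas phase in 224 pairs; in the conductor-like model of toluene that member stays lower in 207, gives way in none, and the call is too close in 17; this pair was itself counted.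

Given a further pair from this class, take the difference in the conductor-like model of toluene to be its value in the gas phase: within 0.9 kcal/mol of that value eight times out of ten; of the 224 ranked pairs the ranking survives in 207; one reaction energy alone shifts by 3.3 kcal/mol in the median, at least double the 0.5 kcal/mol of a difference; agreement between the two settings is counted; the accuracy of the continuum model is a separate matter.

Held against that rule, this pair's difference changes by 0.1 kcal/mol, within the rule's 0.9 kcal/mol; the methoxy member stays the lower member, in the gas phase and in the conductor-like model of toluene.

How often such an estimate holds was counted on some computed cases of the class; for further cases it may hold less often.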